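The bonds to account for in `CC(=O)[N:4]=[S@@:6](c1ccccc1Cl)[CH2:1][C:7](C)=[CH2:3]>>CC(=O)[N:4]([CH2:3][C:7](C)=[CH2:1])[S:6]c1ccccc1Cl` are two: C3-N4 forms and C1-S6 breaks. The step drawn here, read from left to right, is a [2,3] rearrangement of an allyl sulfilimine to an N-allyl sulfenamide. In the drawing N4-S6 and C3-C7 drop to single bonds and C7-C1 rises to a double bond, so the allyl unit ends up attached to nitrogen through its other end. The sulfur keeps its chlorinated benzene ring and its link to nitrogen.

Where do the structures along this step come from? The saddle point and the minima on both sides were optimised at B3LYP-D3(BJ)/def2-SVP in gas phase. Every other level here is a single point on those structures. Two questions remain open. How far does each of those levels lie from the geometry's own level, and how high is the barrier at each?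

The shifts settle the first question. For the energies, what follows is electronic energy at B3LYP-D3(BJ)/def2-SVP in the gas phase, with each barrier counted from the reactant at its lowest located minimum, wherever nothing else is named. What happens when the dispersion term is taken away and the basis set stays? Here at B3LYP-D3(BJ)/def2-SVP, in electronic energy, the D3(BJ) dispersion term moves the barrier, counted from the reactant at its lowest located minimum, by 0.1 kcal/mol: the two values count as about the same. The next level carries another basis set: going from B3LYP-D3(BJ)/def2-SVP to B3LYP/6-31G(d)//B3LYP-D3(BJ)/def2-SVP, in electronic energy in the gas phase, moves the barrier, counted from the reactant at its lowest located minimum, by 0.4 kcal/mol: the two values count as about the same (this shift includes the effect of dropping the dispersion correction). A third basis set comes then, with the dispersion term kept: going from B3LYP-D3(BJ)/def2-SVP to B3LYP-D3(BJ)/def2-TZVP//B3LYP-D3(BJ)/def2-SVP, in electronic energy in the gas phase, raises the barrier, counted from the reactant at its lowest located minimum, by 3.0 kcal/mol. A different functional with its own basis set remains: going from B3LYP-D3(BJ)/def2-SVP to M06-2X/6-311+G(d,p)//B3LYP-D3(BJ)/def2-SVP, in electronic energy in the gas phase, raises the barrier, counted from the reactant at its lowest located minimum, by 6.4 kcal/mol.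

What, then, are the barriers themselves, in the same order? The geometry's own level has a barrier that comes to 11.4 kcal/mol in electronic energy above the reactant at its lowest located minimum at B3LYP-D3(BJ)/def2-SVP in the gas phase. The level that leaves out the dispersion term has a barrier that comes to 11.5 kcal/mol in electronic energy above the reactant at its lowest located minimum at B3LYP/def2-SVP//B3LYP-D3(BJ)/def2-SVP in the gas phase. The next one shows a barrier that comes to 11.8 kcal/mol in electronic energy above the reactant at its lowest located minimum at B3LYP/6-31G(d)//B3LYP-D3(BJ)/def2-SVP in the gas phase. The third basis set brings a barrier that comes to 14.4 kcal/mol in electronic energy above the reactant at its lowest located minimum at B3LYP-D3(BJ)/def2-TZVP//B3LYP-D3(BJ)/def2-SVP in the gas phase. The final level in this order has a barrier that comes to 17.8 kcal/mol in electronic energy above the reactant at its lowest located minimum at M06-2X/6-311+G(d,p)//B3LYP-D3(BJ)/def2-SVP in the gas phase.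

How does the far end of the path stand against the start, once C3-N4 exists? The geometry's own level has a reaction energy that comes to -30.1 kcal/mol in electronic energy between the reactant and the product, each at its lowest located minimum at B3LYP-D3(BJ)/def2-SVP in the gas phase. The level that leaves out the dispersion term has a reaction energy that comes to -32.7 kcal/mol in electronic energy between the reactant and the product, each at its lowest located minimum at B3LYP/def2-SVP//B3LYP-D3(BJ)/def2-SVP in the gas phase. The next one shows a reaction energy that comes to -30.2 kcal/mol in electronic energy between the reactant and the product, each at its lowest located minimum at B3LYP/6-31G(d)//B3LYP-D3(BJ)/def2-SVP in the gas phase. The third basis set brings a reaction energy that comes to -22.8 kcal/mol in electronic energy between the reactant and the product, each at its lowest located minimum at B3LYP-D3(BJ)/def2-TZVP//B3LYP-D3(BJ)/def2-SVP in the gas phase. The final level has a reaction energy that comes to -29.3 kcal/mol in electronic energy between the reactant and the product, each at its lowest located minimum at M06-2X/6-311+G(d,p)//B3LYP-D3(BJ)/def2-SVP in the gas phase.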